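Look first at the atoms that react in `Cc1cccc[c:5]1[O:4]/[C:2](C)=[N:3]/C>>Cc1cccc[c:5]1[N:3](C)[C:2](C)=[O:4]`. What sits on them? C5 is a ring carbon bearing O4, and its neighbour in the ring carries a methyl group. O4 links the ring to C2, C2 carries a methyl group, and N3 carries another. Which bonds must change? C5-N3 forms and C5-O4 breaks, while O4-C2 rises to a double bond and C2-N3 drops to a single bond.

As drawn, from left to right, this step is a Chapman rearrangement.

How would you reason from here with no computer? The forecaster pictured the lone pair of N3 attacking C5 with O4 as the leaving group. It reasoned that N3 had to reach C5 across the short bridge through C2 and O4. The forecaster thought that the ring would offer no electronic help. It concluded that all of this would push the barrier up. The forecaster expected a downhill reaction. It reasoned that an amide carbonyl would be more stable than the imine of an imidate. It thought that a twist of the ring caused by the neighbouring methyl group would trim that preference.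

So how high is the climb? Fix the convention: the level is ωB97M-V/def2-TZVP//B3LYP-D3(BJ)/def2-SVP in the gas phase and the energies are given in electronic energy, unless something else is named; a barrier is counted from the reactant at its lowest located minimum. The calculation finds a barrier in electronic energy above the reactant at its lowest located minimum at ωB97M-V/def2-TZVP//B3LYP-D3(BJ)/def2-SVP in the gas phase that comes to 42.5 kcal/mol. The blind forecast of 42.0 kcal/mol for the barrier in electronic energy above the reactant at its lowest located minimum at ωB97M-V/def2-TZVP//B3LYP-D3(BJ)/def2-SVP in the gas phase was 0.5 kcal/mol too low, which counts as a hit.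

Where does the count start? Take the minimum at the end of the path and you have a barrier in electronic energy above the minimum at the reactant end of the path at ωB97M-V/def2-TZVP//B3LYP-D3(BJ)/def2-SVP in the gas phase that comes to 42.5 kcal/mol.

Now keep the geometries and change the level. Across the series, the barrier in electronic energy above the reactant at its lowest located minimum in the gas phase, always with the saddle point and the minima on both sides as optimised at B3LYP-D3(BJ)/def2-SVP, comes to 41.5 kcal/mol at B3LYP-D3(BJ)/def2-SVP, 45.8 kcal/mol at M06-2X/6-31G(d), 42.8 kcal/mol at ωB97X-D/def2-SVP, 42.6 kcal/mol at ωB97X-D/def2-TZVP and 42.5 kcal/mol at ωB97M-V/def2-TZVP. Measure each against the geometry's own level. In electronic energy in the gas phase, the change from B3LYP-D3(BJ)/def2-SVP to M06-2X/6-31G(d)//B3LYP-D3(BJ)/def2-SVP raises the barrier, counted from the reactant at its lowest located minimum, by 4.3 kcal/mol. In electronic energy in the gas phase, the change from B3LYP-D3(BJ)/def2-SVP to ωB97X-D/def2-SVP//B3LYP-D3(BJ)/def2-SVP raises the barrier, counted from the reactant at its lowest located minimum, by 1.2 kcal/mol. In electronic energy in the gas phase, the change from B3LYP-D3(BJ)/def2-SVP to ωB97X-D/def2-TZVP//B3LYP-D3(BJ)/def2-SVP raises the barrier, counted from the reactant at its lowest located minimum, by 1.1 kcal/mol.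

What does a continuum around the molecule do? Going from the gas phase to a conductor-like polarizable continuum model of acetonitrile at B3LYP-D3(BJ)/def2-SVP, in electronic energy, lowers the barrier, counted from the reactant at its lowest located minimum, by 1.7 kcal/mol. Going from the gas phase to the SMD (solvation model based on density) continuum model of acetonitrile at B3LYP-D3(BJ)/def2-SVP, in electronic energy, lowers the barrier, counted from the reactant at its lowest located minimum, by 2.1 kcal/mol. Going from the gas phase to a conductor-like polarizable continuum model of toluene at B3LYP-D3(BJ)/def2-SVP, in electronic energy, moves the barrier, counted from the reactant at its lowest located minimum, by 0.9 kcal/mol, which counts as about the same. Going from the gas phase to the SMD (solvation model based on density) continuum model of toluene at B3LYP-D3(BJ)/def2-SVP, in electronic energy, lowers the barrier, counted from the reactant at its lowest located minimum, by 1.4 kcal/mol.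

And where does the step lead? The path has a -17.0 kcal/mol reaction energy in electronic energy between the minima at the two ends of the path at ωB97M-V/def2-TZVP//B3LYP-D3(BJ)/def2-SVP in the gas phase. It also has a -18.2 kcal/mol reaction energy in electronic energy between the minima at the two ends of the path at B3LYP-D3(BJ)/def2-SVP in the gas phase. The calculation adds a -19.4 kcal/mol reaction energy in electronic energy between the separate, relaxed molecules of the two sides at ωB97M-V/def2-TZVP//B3LYP-D3(BJ)/def2-SVP in the gas phase. The blind forecast of -18.0 kcal/mol for the reaction energy in electronic energy between the separate, relaxed molecules of the two sides at ωB97M-V/def2-TZVP//B3LYP-D3(BJ)/def2-SVP in the gas phase was 1.4 kcal/mol too high, which counts as a hit.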